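The bonds to be made and broken are read from the reaction as drawn, `C[C:7]#[N+:4][CH-:1][C:5](C(F)(F)F)=[CH2:9]>>C[C:7]1=[N:4][CH:1]=[C:5](C(F)(F)F)[CH2:9]1`. The step drawn here, read from left to right, is a 1,5-electrocyclisation of a C-vinyl nitrile ylide.

C7-C9 is the one new bond, and no pair of atoms bonded on the left-hand side is unbonded on the right-hand side. The left-hand molecule is an open chain. In it, C7 bears a methyl group and has a triple bond to N4, N4 has a single bond to C1, and C1 has a single bond to C5. C5 bears the trifluoromethyl group and has a double bond to the methylene carbon C9. N4 carries a positive formal charge, and C1, which bears one hydrogen, carries a negative formal charge. The right-hand molecule is neutral and holds a five-membered ring. Three bonds of the chain differ in the drawing of this ring: C7-N4 drops to a double bond, C1-C5 rises to a double bond, and C5-C9 drops to a single bond. C9 is a ring methylene carbon bonded to C5 and C7, and C7 carries the methyl group next to the ring nitrogen.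

The geometries come from B3LYP-D3(BJ)/def2-SVP and stay the same at both levels; the comparison is of electronic energies in the gas phase; a reaction energy is the difference between the reactant and the product, each at its lowest located minimum. The reaction energy of this step is -42.5 kcal/mol at B3LYP-D3(BJ)/def2-SVP, -52.3 kcal/mol at ωB97M-V/def2-TZVP: the reaction energy shifts by -9.8 kcal/mol. Among the 99 steps counted for this class, the shift has a median of -8.9 kcal/mol, eight of ten from -9.8 kcal/mol to -7.5 kcal/mol; among those counted, this step lies at the lower end of that span. Given a further step of the class, take 8.9 kcal/mol off the value at B3LYP-D3(BJ)/def2-SVP, and the result estimates its reaction energy at ωB97M-V/def2-TZVP, allowing 1.4 kcal/mol, as far as that span reaches from the median; the margin tells how well the one level can stand in for the other in this class, not how accurate either is. Worked on this step, -42.5 kcal/mol less 8.9 kcal/mol makes -51.4 kcal/mol; the calculation at ωB97M-V/def2-TZVP has -52.3 kcal/mol, a gap of 0.9 kcal/mol, inside the margin.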